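What can be claimed before any energy is on the table? Start with the drawing of `CC(C)C[CH2:7][CH2:6][N+:1](C)(C)[O-:8]`. N1 carries two methyl groups and O8, with a formal positive charge on N1 and a formal negative charge on O8. C6 is a methylene group bonded to N1. Its neighbour C7 is also a methylene group; it holds H7 and bears a branched alkyl chain. The two sides of the step fix what has to change: H7-O8 forms, H7-C7 breaks, C6-N1 breaks, and C7-C6 rises to a double bond. What leaves the step is `C=CCC(C)C` and `CN(C)O`.

The drawing stops there. Where do the geometries come from? The saddle point and the minima on both sides were optimised at B3LYP-D3(BJ)/def2-SVP, and every other level below is a single point on those geometries. For what comes next, energies are given in electronic energy at B3LYP-D3(BJ)/def2-SVP in the gas phase, unless something else is named, and a barrier is counted from the reactant at its lowest located minimum. How high is the step at the level of its own geometry? The calculation finds a barrier in electronic energy above the reactant at its lowest located minimum at B3LYP-D3(BJ)/def2-SVP in the gas phase that comes to 18.9 kcal/mol.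

Is that number a property of the saddle point alone, or of the level as well? How far apart do the levels stand? Keep the geometries and ask again. The same saddle point carries a barrier in electronic energy above the reactant at its lowest located minimum at B3LYP-D3(BJ)/def2-TZVP//B3LYP-D3(BJ)/def2-SVP in the gas phase that comes to 23.6 kcal/mol. A second functional on the original basis set brings a barrier in electronic energy above the reactant at its lowest located minimum at PBE0-D3(BJ)/def2-SVP//B3LYP-D3(BJ)/def2-SVP in the gas phase that comes to 20.1 kcal/mol. Two levels remain. One of them has a barrier in electronic energy above the reactant at its lowest located minimum at M06-2X/6-311+G(d,p)//B3LYP-D3(BJ)/def2-SVP in the gas phase that comes to 29.2 kcal/mol. The other has a barrier in electronic energy above the reactant at its lowest located minimum at ωB97X-D/def2-TZVP//B3LYP-D3(BJ)/def2-SVP in the gas phase that comes to 28.1 kcal/mol.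

What of the two ends of the step, taken apart from the saddle point? The starting value is a reaction energy in electronic energy between the separate, relaxed molecules of the two sides at B3LYP-D3(BJ)/def2-SVP in the gas phase that comes to 5.8 kcal/mol. Next stands a reaction energy in electronic energy between the separate, relaxed molecules of the two sides at B3LYP-D3(BJ)/def2-TZVP//B3LYP-D3(BJ)/def2-SVP in the gas phase that comes to 4.0 kcal/mol. Then comes a reaction energy in electronic energy between the separate, relaxed molecules of the two sides at PBE0-D3(BJ)/def2-SVP//B3LYP-D3(BJ)/def2-SVP in the gas phase that comes to 9.6 kcal/mol. The calculation also has a reaction energy in electronic energy between the separate, relaxed molecules of the two sides at M06-2X/6-311+G(d,p)//B3LYP-D3(BJ)/def2-SVP in the gas phase that comes to 6.9 kcal/mol. The list closes with a reaction energy in electronic energy between the separate, relaxed molecules of the two sides at ωB97X-D/def2-TZVP//B3LYP-D3(BJ)/def2-SVP in the gas phase that comes to 6.9 kcal/mol.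

Now the barriers once more, each measured against the level of the geometry. What does a change of basis set alone do? Set against B3LYP-D3(BJ)/def2-SVP, B3LYP-D3(BJ)/def2-TZVP//B3LYP-D3(BJ)/def2-SVP raises the barrier, counted from the reactant at its lowest located minimum, by 4.7 kcal/mol, both in electronic energy in the gas phase. And a change of functional alone? Set against B3LYP-D3(BJ)/def2-SVP, PBE0-D3(BJ)/def2-SVP//B3LYP-D3(BJ)/def2-SVP raises the barrier, counted from the reactant at its lowest located minimum, by 1.2 kcal/mol, both in electronic energy in the gas phase. The two remaining levels each bring a new functional and a new basis set at once. Set against B3LYP-D3(BJ)/def2-SVP, M06-2X/6-311+G(d,p)//B3LYP-D3(BJ)/def2-SVP raises the barrier, counted from the reactant at its lowest located minimum, by 10.3 kcal/mol, both in electronic energy in the gas phase. The last question is the same one, asked of the final level. Set against B3LYP-D3(BJ)/def2-SVP, ωB97X-D/def2-TZVP//B3LYP-D3(BJ)/def2-SVP raises the barrier, counted from the reactant at its lowest located minimum, by 9.2 kcal/mol, both in electronic energy in the gas phase.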